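`COC(=O)[N:5]=[N+:1]=[N-:9].COC(OC)/[CH:7]=[CH:4]/C`

A methoxycarbonyl group sits on N5, at one end of the three-nitrogen chain, and N9 at the other end is unsubstituted. N1 stands between them. In the alkene, C4 bears a methyl group and its neighbour C7 bears a carbon with two methoxy groups. The alkene is drawn trans. The step as drawn is `COC(=O)[N:5]=[N+:1]=[N-:9].COC(OC)/[CH:7]=[CH:4]/C>>COC(=O)[N:5]1[N:1]=[N:9][C@@H:7](C(OC)OC)[C@@H:4]1C`.

The step drawn here, read from left to right, is a 1,3-dipolar cycloaddition of an azide to an alkene.

Partner A is `COC(=O)[N:5]=[N+:1]=[N-:9]`, which bears N1, N5 and N9, and partner B is `C/[CH:4]=[CH:7]/C(OC)OC`, which bears C4 and C7.

Which bonds have to change? Two bonds form, N5-C4 and N9-C7. The product holds a five-membered ring of N5, N1, N9, C7 and C4. In the drawing C4-C7 drops to a single bond, and N5-N1 drops to a single bond as well. The ring keeps a double bond between N1 and N9, and the methoxycarbonyl group, the methyl group and the carbon with two methoxy groups stay on their atoms.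

What would one expect from these groups? The forecaster reasoned that the methoxycarbonyl group would withdraw density from the azide and make the alkene the donor. It reasoned that the methyl group on C4 would push density onto C7 and make C7 the most nucleophilic carbon. The forecaster judged N9 to be the most electrophilic nitrogen. It concluded that N9-C7 should be further along at the transition state and should be the shorter of the two forming bonds. It expected N5-C4 to trail because that end should be the less favourable electronic pairing. The forecaster judged that this pair had no strong push-pull activation and expected a sluggish addition.

How long are the forming bonds at the transition state? The optimised structure has 2.18 Å for N5-C4 and 2.21 Å for N9-C7 at the transition state. On the length of N5-C4, the forecast of 2.32 Å for N5-C4 was 0.14 Å too long, which counts as a hit. The forecast of 2.14 Å for N9-C7 was 0.07 Å too short, which counts as a hit. The finished ring has N5-C4 measuring 1.47 Å at the product end of the path and N9-C7 measuring 1.48 Å.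

How far has each bond come? Charges are IAO charges and bond orders are Wiberg bond orders in the IAO basis, at B3LYP-D3(BJ)/def2-SVP. The bond order of N5-C4 at the transition state, 0.28, and that of N9-C7, 0.33, are about the same. N5-C4 stands at 30% of its change in bond order at the transition state, and N9-C7 stands at 34% of its change in bond order. The blind forecast that N9-C7 would be further along than N5-C4 at the transition state stays open: the calculation does not settle it. Among the bonds that the partners bring along, the same structure shows a C4-C7 bond order of 1.54 at the transition state, an N5-N1 bond order of 1.35 and an N1-N9 bond order of 2.16.

Where between reactants and product does this structure lie? The two forming bonds have made 32% of their change in bond order on average, and the transition state is early.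

Does anything stand between the separate partners and the ring? The path runs in one stage.

How high is the climb to this point? Unless something else is named, an energy here is an electronic energy at ωB97M-V/def2-TZVP on geometries from B3LYP-D3(BJ)/def2-SVP in the gas phase and a barrier is counted from the separated molecules. The calculation gives a barrier of 21.8 kcal/mol in electronic energy above the separated molecules at ωB97M-V/def2-TZVP//B3LYP-D3(BJ)/def2-SVP in the gas phase. The blind forecast of 21.0 kcal/mol for the barrier in electronic energy above the separated molecules at ωB97M-V/def2-TZVP//B3LYP-D3(BJ)/def2-SVP in the gas phase was 0.8 kcal/mol too low, which counts as a hit.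

Where does the step end? It ends in the ring `COC(=O)N1N=N[C@@H](C(OC)OC)[C@@H]1C`, with a reaction energy of -34.2 kcal/mol in electronic energy between the separate, relaxed molecules of the two sides at ωB97M-V/def2-TZVP//B3LYP-D3(BJ)/def2-SVP in the gas phase.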